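What can be read off the drawing before any number is asked for? The reactant `C[C@@H:8]1[N:4](O)[C:5](=O)[C@H:2]1N` is a ring of four atoms: C8, N4, C5 and C2. C8 carries a methyl group, N4 a hydroxyl group, C5 the carbonyl oxygen, and C2 an amino group. The products are the alkene `C/[CH:8]=[CH:2]/N` and the heterocumulene `O=[C:5]=[N:4]O`. To get there, two ring bonds have to go. C2-C5 breaks. C8-N4 breaks. C2-C8 and C5-N4 each rise to a double bond, and the reacting atoms form a ring of four atoms at the transition state.

What would one guess from this alone? The forecaster reasoned that the lone pair of the amino group could steady whatever character builds up at C2 while the carbon-carbon bond to the carbonyl stretches. It thought that the electrons of that bond could be taken up on the carbonyl side. The forecaster argued that the methyl group on C8 and the hydroxyl group on N4 would offer less help, so that C8-N4 should give way second. The barrier was expected to be set by the loss of two single bonds that the new multiple bonds would only partly repay. The forecaster judged that a process ruled by bond breaking should have its transition state past the middle of the path. It still expected a single event with no halt between the two cleavages.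

Before checking any of this, two conventions have to be known. On energies: unless something else is named, an energy here is an electronic energy at B3LYP-D3(BJ)/def2-SVP in the gas phase, and a barrier is counted from the minimum at the reactant end of the path. On bonds: the bond orders are of Wiberg's kind, in the IAO basis.

Where do the two ring bonds stand at the start of the stretch, and what has been paid by then? The calculation gives a clear reference there: 1% into the stretch of the path in which the bonds change, the electronic energy at B3LYP-D3(BJ)/def2-SVP in the gas phase stands at 19.0 kcal/mol above the minimum at the reactant end of the path; C2-C5 is 1.54 Å long (bond order 0.89), C8-N4 is 1.63 Å long (0.84).

The thing to watch next is which of the two distances has opened, and what each bond order says, at the middle of the stretch. In the calculation, 50% into that stretch the energy stands at 41.0 kcal/mol; C2-C5 is 1.61 Å long (bond order 0.76), C8-N4 is 2.37 Å long (0.32).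

Which bond is then the one that goes ahead? On the sequence: the blind forecast that C2-C5 would change before C8-N4 along the path does not hold: along the path C2-C5 lags behind C8-N4. The calculation also places each bond's midpoint on the path: C8-N4 is half changed at 32% of the stretch of the path in which the bonds change, while C2-C5 is half changed at 72% of that stretch.

Is there a pause between the two cleavages? On the shape of the path: the blind forecast that the path would run in one stage holds: along the path the bonds change in one stage.

Where does the top of the climb sit? According to the calculation, the transition state lies at 67% of the stretch of the path in which the bonds change. On its position: the blind forecast that the transition state would be late does not hold: judged by how far the bond changes have come, the transition state is central.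

How high is that top? The calculation gives a 42.3 kcal/mol barrier in electronic energy above the minimum at the reactant end of the path at B3LYP-D3(BJ)/def2-SVP in the gas phase. A second level on the same geometries gives a 45.0 kcal/mol barrier in electronic energy above the minimum at the reactant end of the path at ωB97M-V/def2-TZVP//B3LYP-D3(BJ)/def2-SVP in the gas phase. On the height: the blind forecast of 40.0 kcal/mol for the barrier in electronic energy above the minimum at the reactant end of the path at B3LYP-D3(BJ)/def2-SVP in the gas phase came out 2.3 kcal/mol too low.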